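`CCc1cccc(-[c:1]2[n:9][s:4][c:5](=O)[o:8]2)c1>>CCc1cccc([C:1]#[N+:9][S-:4])c1.O=[C:5]=[O:8]`

`CC(=O)c1cccc(-[c:1]2[n:9][s:4][c:5](=O)[o:8]2)c1>>CC(=O)c1cccc([C:1]#[N+:9][S-:4])c1.O=[C:5]=[O:8]`

Each of the two reactions drawn here, read from left to right, is a loss of carbon dioxide from a 1,3,4-oxathiazol-2-one to a nitrile sulfide.

The single change between the two: the ethyl member has an ethyl group on the benzene ring, and the acetyl member has an acetyl group on the same ring carbon. Ethyl here is a methylene carbon bearing a methyl; acetyl is a carbonyl carbon bearing a methyl, and its oxygen carries no label. Each reactant is a benzene ring joined to a five-membered heterocycle. Going round the heterocycle, same for both members: C1 carries the benzene ring and is bonded to N9, N9 to S4, S4 to C5, C5 to O8, and O8 back to C1; C5 also has an unlabelled exocyclic oxygen, doubly bonded. Two bonds break in both reactions: C1-O8 breaks and S4-C5 breaks. As drawn, no new bond forms between atoms that were apart, but C1-N9 rises to a triple bond and C5-O8 rises to a double bond. The changed group sits further off: its ring carbon is meta to the ring carbon bonded to C1, so it stands neither on an atom that gains or loses a bond nor next to one. Products: each member gives carbon dioxide, built from C5, O8 and the exocyclic oxygen, plus a nitrile sulfide in which C1 stays on the benzene ring, N9 has a formal plus charge and S4 a formal minus charge. The ethyl group and the acetyl group stay on their ring carbon in the nitrile sulfide.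

For either member a barrier is the height above the reactant at its lowest located minimum; each structure is optimised at B3LYP-D3(BJ)/def2-SVP, and the harmonic frequencies are computed on it at the same level; the barriers are given at B3LYP-D3(BJ)/def2-SVP, in the gas phase, all of them; no lower barrier is named where the two lie within 1.0 kcal/mol; for the free energies every molecule counts as an ideal gas at 1 atm and 298.15 K.

The ethyl member's barrier stands at 33.5 kcal/mol and the acetyl member's at 34.7 kcal/mol in electronic energy, a gap of 1.2 kcal/mol with the ethyl member as the lower.

In free energy, the ethyl member has a barrier of 30.1 kcal/mol and the acetyl member one of 31.3 kcal/mol: the two lie 1.2 kcal/mol apart, and the ethyl member has the lower barrier.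

Between electronic energy and free energy the two barriers move by -3.4 kcal/mol (the ethyl member) and -3.4 kcal/mol (the acetyl member); the gap, the acetyl member's barrier less the ethyl member's, stays at +1.2 kcal/mol: unchanged to the tenth.

Among 189 counted pairs that 157 reactions of the class form, 3.3 kcal/mol is the median size of a barrier's move and 0.2 kcal/mol that of a gap's; eight of ten gaps move by 0.5 kcal/mol or less; of the 73 pairs whose gap is called in electronic energy, the order in free energy is the same in 64, the reverse in none and too close to call in 9; the count takes in this pair too.

As for a further pair of this class, carry the gap over from electronic energy to free energy unchanged and allow 0.5 kcal/mol, which covers eight cases of ten; the barriers themselves move at least twice as far: 3.3 kcal/mol in the median against 0.2 kcal/mol; how true the harmonic treatment is lies outside these numbers.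

For this pair the gap's move is 0.0 kcal/mol: within the 0.5 kcal/mol that covers eight cases of ten; the pair's order holds: the ethyl member has the lower barrier in electronic energy and in free energy.

How often such an estimate holds was counted on some computed cases of the class; for further cases it may hold less often.

B3LYP-D3(BJ)/def2-SVP puts the electronic barriers too low: on the same geometries ωB97M-V/def2-TZVP gives 41.0 kcal/mol for the ethyl member and 42.3 kcal/mol for the acetyl member.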